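`C[C:6](C)=[O+:8][O-:2].CC(C)(C)[OH:3]`

Two methyl groups sit on C6, and C6 is doubly bonded to O8. O8 carries a formal positive charge and is singly bonded to O2, which carries a formal negative charge and stands at the end of the chain. In the other molecule, O3 lies between a tert-butyl group and H3. The step is drawn as `C[C:6](C)=[O+:8][O-:2].CC(C)(C)[OH:3]>>CC(C)(C)[O:3][C:6](C)(C)[O:8][OH:2]`. The step drawn here, read from left to right, is a gas-phase addition of the O-H bond of a single water or alcohol molecule across a carbonyl oxide.

Reading across the arrow, O3 has become attached to C6, and the former H3 now sits on O2. Two bonds form, C6-O3 and O2-H3, and one breaks, O3-H3. C6-O8 drops to a single bond. On the right, C6 carries four single bonds, to the two methyl groups, to O3 and to O8, and the oxygen-oxygen link stays in place with H3 at its outer end. The formal charges of the left side are gone on the right. The tert-butyl group stays on O3, and the two methyl groups stay on C6.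

To follow these bonds, lengths and bond orders are needed, and energies beside them. By bond order is meant the Wiberg bond order in the IAO basis. What follows is electronic energy at B3LYP-D3(BJ)/def2-SVP in the gas phase wherever nothing else is named, with each barrier counted from the complex of the two partners. The path has a single stage.

The atoms to watch on the way up are C6 and O3, and H3 with its two oxygen neighbours O2 and O3. 24% into the stretch of the path in which the bonds change, the electronic energy at B3LYP-D3(BJ)/def2-SVP in the gas phase stands at 10.0 kcal/mol above the complex of the two partners; C6-O3 is 2.11 Å long (bond order 0.22), O2-H3 is 1.56 Å long (0.21), O3-H3 is 1.03 Å long (0.67).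

Where on the path does the transition state lie? The transition state lies at 37% of the stretch of the path in which the bonds change. How much of the change in C6-O3, O2-H3 and O3-H3 has taken place there? The three forming and breaking bonds have made 31% of their change in bond order at the transition state, on average: by that measure (under 40% early, over 60% late) it is early; where it lies on the way, in per cent of the stretch, is another measure.

How high does that transition state stand? The calculation finds a barrier in electronic energy above the complex of the two partners at B3LYP-D3(BJ)/def2-SVP in the gas phase that comes to 11.1 kcal/mol. Beside it stands a barrier in electronic energy above the complex of the two partners at ωB97M-V/def2-TZVP//B3LYP-D3(BJ)/def2-SVP in the gas phase that comes to 11.1 kcal/mol.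

H3 is bonded to O3 on the left and to O2 on the right. Which of its two bonds has come further at the transition state? O2-H3 and O3-H3 are about equally far along at the transition state. Do O2-H3 and O3-H3 change one after the other along the path, or together? Along the path O2-H3 and O3-H3 change together.

Beyond the transition state, the bonds to look at are O3-H3, O2-H3 and C6-O3. 73% into the stretch of the path in which the bonds change, the electronic energy at B3LYP-D3(BJ)/def2-SVP in the gas phase stands at 6.1 kcal/mol below the complex of the two partners; C6-O3 is 1.67 Å long (bond order 0.76), O2-H3 is 1.00 Å long (0.73), O3-H3 is 1.62 Å long (0.14). The point at 73% of that stretch is not the path's end: its energy stands 14.9 kcal/mol above the minimum at the product end of the path. For the whole step, the calculation has a reaction energy of -21.0 kcal/mol in electronic energy between the minima at the two ends of the path at B3LYP-D3(BJ)/def2-SVP in the gas phase.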